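`F[C:8]F.C[C:1](C)=[CH:9]Br`

Two fluorines sit on C8, two methyl groups on C1, and a bromine and a hydrogen on C9, in the reaction as drawn: `F[C:8]F.C[C:1](C)=[CH:9]Br>>C[C:1]1(C)[C:8](F)(F)[C@H:9]1Br`. As drawn, from left to right, this step is an addition of a singlet carbene to an alkene (cyclopropanation).

What are the molecules on each side? On the left stand two: the carbene, whose carbon C8 has its two fluorines as its only neighbours, and the alkene, with C1 and C9 joined by a double bond. On the right stands one molecule, a substituted cyclopropane.

Which bonds change? Two bonds form, C8-C1 and C8-C9. The ring is made of C1, C8 and C9. No bond is gone outright: C1-C9 drops to a single bond.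

Which ring carbon is drawn as a stereocentre? C9, with two different groups beyond the ring; C1 and C8 each bear a like pair.

One set of geometries, optimised at B3LYP-D3(BJ)/def2-SVP, serves both levels; all energies are electronic energies in the gas phase; a reaction energy is the difference between the separate, relaxed molecules of the two sides. This step's reaction energy is -51.8 kcal/mol at B3LYP-D3(BJ)/def2-SVP and -42.8 kcal/mol at B3LYP-D3(BJ)/def2-TZVP: a shift of +9.0 kcal/mol. Over 134 counted steps of this class, shifts run from +8.7 kcal/mol to +10.1 kcal/mol in eight cases of ten, with a median of +9.4 kcal/mol; this step is among those counted and lies inside that span. As to a further step of the class, the estimate of the reaction energy at B3LYP-D3(BJ)/def2-TZVP is the value at B3LYP-D3(BJ)/def2-SVP plus 9.4 kcal/mol, allowing 0.7 kcal/mol, that span's farthest reach from its median; what the margin covers is the shift's spread among the counted steps, not the error of either level. Worked on this step, -51.8 kcal/mol plus 9.4 kcal/mol makes -42.4 kcal/mol, where B3LYP-D3(BJ)/def2-TZVP gives -42.8 kcal/mol; 0.4 kcal/mol apart, inside the margin.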